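Look with me at the bonds that have to be made and broken, and read them off the reaction as drawn: `FC(F)(F)[C:7]#[N+:5][S-:3].CO[C@@H](C)[CH:2]=[O:9]>>CO[C@@H](C)[C@@H:2]1[S:3][N:5]=[C:7](C(F)(F)F)[O:9]1`. Two bonds have to be made, C7-O9 and S3-C2. And which bonds break? None breaks outright: C7-N5 goes from a triple bond to a double bond, and O9-C2 drops to a single bond.

Now, what are the molecules? One partner is `FC(F)(F)[C:7]#[N+:5][S-:3]`, a chain of C7, N5 and S3. C7 carries a trifluoromethyl group and is triple-bonded to N5, which bears a formal plus charge, while S3 at the other end bears a formal minus charge. The other partner is `CO[C@@H](C)[CH:2]=[O:9]`, an aldehyde. Its C2 carries a hydrogen and is double-bonded to O9. The product, `CO[C@@H](C)[C@H]1OC(C(F)(F)F)=NS1`, is neutral as drawn and holds a five-membered ring of two carbons, one nitrogen, one oxygen and one sulfur.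

The step drawn here, read from left to right, is a 1,3-dipolar cycloaddition of a nitrile sulfide to a carbonyl group.

So what happens at each reacting atom? Start at C7. This carbon takes on O9 through the new bond C7-O9, keeps its trifluoromethyl group and stays bonded to N5, now by a double bond. Go to the other end of the chain. S3 stays attached to N5 and gains C2 through the new bond S3-C2. Then look at the aldehyde carbon. C2 keeps its hydrogen and its carbon neighbour, and it ends up bonded to both S3 and O9, with a single bond to O9.

What stands next to C2? Its carbon neighbour is a stereocentre as drawn, and it bears a methoxy group, a methyl group and a hydrogen. C2 itself is drawn as a stereocentre in the product. Walk round the product's ring and you pass C2, S3, N5, C7 and O9, then return to C2. Every atom of that ring comes from the reacting atoms we have just named, and the trifluoromethyl group and the methoxy-bearing carbon stay outside it, on C7 and C2.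

Energies are electronic, at B3LYP-D3(BJ)/def2-SVP in the gas phase, counted from the complex of the two partners; how far a bond has come means the share made of its change in Wiberg bond order between the path's two ends. 7.8 kcal/mol is the barrier, -33.3 kcal/mol the reaction energy. At the saddle point C7-O9 measures 1.99 Å (bond order 0.28) and S3-C2 measures 2.62 Å (bond order 0.32). There the two forming bonds have come 29% of their way on the mean; in its class, 56 steps computed alike, the median is 32% and eight of ten lie between 29% and 34%: this step lies at the lower edge of that span, within a point of its end. Up to a reaction energy of -23.5 kcal/mol, their median, these steps make up the more downhill half, with saddle points at a median of 31%; the other half at 32%: within a point of each other: in this class the two halves do not part; this step is of the more downhill half. Taken class by class, 154 classes computed alike: the classes' saddle points lie at a median of 26% in the third with the most downhill median reaction energies (-108.0 kcal/mol to -35.0 kcal/mol), 39% in the middle third, 51% in the third at the uphill end (-10.0 kcal/mol to +38.3 kcal/mol); this step's class, at -23.5 kcal/mol, belongs to the middle third; for related steps textbooks know this direction, the more downhill the earlier the saddle point, as the Hammond postulate. A next step of this step's class has 3 points to allow for around the class's median: eight of ten or more of its steps keep within that. With the geometries unchanged, a better level, ωB97M-V/def2-TZVP, gives this step a reaction energy of -44.0 kcal/mol. At ωB97M-V/def2-TZVP the median reaction energy for this step's class would be about -36 kcal/mol in place of -23.5 kcal/mol.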